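What is the barrier of the step `CC(C)[N:6]=[N+:5]=[N-:8].C/[CH:3]=[CH:2]\[N+](=O)[O-]>>CC(C)[N:6]1[N:5]=[N:8][C@H:2]([N+](=O)[O-])[C@@H:3]1C`, and on which choices does the number depend?

In the azide, N6 carries the isopropyl group, N5 is the central nitrogen and N8 is the free end. In the alkene, C2 carries the nitro group and C3 carries the methyl group. Two bonds form, N6-C3 and N8-C2, and a five-membered ring closes. N6-N5 and C3-C2 each drop to a single bond. The step drawn here, read from left to right, is a 1,3-dipolar cycloaddition of an azide to an alkene.

The forecaster reasoned that the nitro group on C2 would pull electron density out of the alkene. It reasoned that N6 would be the nucleophilic end of the azide and that C3 would be the electrophilic carbon. The forecaster expected this pairing to give favourable orbital matching and a reasonably low barrier. It expected the neighbouring isopropyl and methyl groups to raise the barrier slightly. The forecaster reasoned that two pi bonds would be traded for two single bonds in a stable ring, so the step should clearly release energy. It expected the cis methyl and nitro groups and the lost conjugation of the alkene to temper this a little.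

For the numbers, the level is ωB97M-V/def2-TZVP//B3LYP-D3(BJ)/def2-SVP in the gas phase, the energies are given in electronic energy and a barrier is counted from the separated molecules, unless something else is named. The step has a barrier of 16.6 kcal/mol at ωB97M-V/def2-TZVP//B3LYP-D3(BJ)/def2-SVP in the gas phase, in electronic energy, above the separated molecules. The blind forecast of 18.0 kcal/mol for the barrier in electronic energy above the separated molecules at ωB97M-V/def2-TZVP//B3LYP-D3(BJ)/def2-SVP in the gas phase turned out 1.4 kcal/mol too high, which counts as a hit.

The kind of energy comes next. With zero-point energy, the step has a barrier of 18.0 kcal/mol at ωB97M-V/def2-TZVP//B3LYP-D3(BJ)/def2-SVP in the gas phase, in electronic energy with zero-point energy, above the separated molecules. Enthalpy gives a barrier of 17.4 kcal/mol at ωB97M-V/def2-TZVP//B3LYP-D3(BJ)/def2-SVP in the gas phase, in enthalpy, above the separated molecules. Free energy gives a barrier of 31.6 kcal/mol at ωB97M-V/def2-TZVP//B3LYP-D3(BJ)/def2-SVP in the gas phase, in free energy (harmonic, 1 atm), above the separated molecules.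

The treatment of low modes after Grimme gives each vibration an entropy between that of a harmonic oscillator and that of a free rotor, closer to the rotor the softer the vibration, while zero-point energy and enthalpy stay harmonic. With this treatment, the step has a barrier of 31.8 kcal/mol at ωB97M-V/def2-TZVP//B3LYP-D3(BJ)/def2-SVP in the gas phase, in free energy (low modes after Grimme, 1 atm), above the separated molecules. A change of standard state brings a barrier of 29.7 kcal/mol at ωB97M-V/def2-TZVP//B3LYP-D3(BJ)/def2-SVP in the gas phase, in free energy (harmonic, 1 M), above the separated molecules.

The level of theory is the next choice. Keeping the structures of the saddle point and of the minima on both sides as B3LYP-D3(BJ)/def2-SVP gave them, the barrier in electronic energy above the separated molecules in the gas phase is 11.1 kcal/mol at B3LYP-D3(BJ)/def2-SVP, 15.6 kcal/mol at B3LYP-D3(BJ)/def2-TZVP, 18.8 kcal/mol at M06-2X/def2-TZVP, 18.8 kcal/mol at ωB97X-D/def2-TZVP and 16.6 kcal/mol at ωB97M-V/def2-TZVP.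

The surrounding medium comes last. For the first solvent, at B3LYP-D3(BJ)/def2-SVP, in electronic energy, the SMD (solvation model based on density) continuum model of acetonitrile in place of the gas phase moves the barrier, counted from the separated molecules, by 0.1 kcal/mol: the two values count as about the same. For the other solvent, at B3LYP-D3(BJ)/def2-SVP, in electronic energy, the SMD (solvation model based on density) continuum model of toluene in place of the gas phase moves the barrier, counted from the separated molecules, by 0.0 kcal/mol: the two values count as about the same.

The step ends in the ring. The path has a reaction energy of -25.6 kcal/mol at ωB97M-V/def2-TZVP//B3LYP-D3(BJ)/def2-SVP in the gas phase, in electronic energy, between the minima at the two ends of the path. The two sides have a reaction energy of -30.0 kcal/mol at ωB97M-V/def2-TZVP//B3LYP-D3(BJ)/def2-SVP in the gas phase, in electronic energy, between the separate, relaxed molecules of the two sides. The blind forecast of -30.0 kcal/mol for the reaction energy in electronic energy between the separate, relaxed molecules of the two sides at ωB97M-V/def2-TZVP//B3LYP-D3(BJ)/def2-SVP in the gas phase turned out exactly right, which counts as a hit.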